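Student: Which bonds change in `C[N:8]([CH:4]=[O:3])[Si:5](C)(C)C>>C/[N:8]=[CH:4]/[O:3][Si:5](C)(C)C`, and how high is the barrier of this step?

Tutor: Si5-O3 has to form and Si5-N8 has to break. The step drawn here, read from left to right, is a 1,3-shift of a silyl group from nitrogen to oxygen. The reactant is a formamide: its carbonyl carbon C4 carries one hydrogen and a double bond to O3, and a single bond joins C4 to N8. N8 is an amide nitrogen with three neighbours: C4, a methyl group and Si5. Si5 is the silicon of a trimethylsilyl group, with three methyl groups on it, and in the reactant it has no bond to O3. In the product, O3 bears the trimethylsilyl group, N8-C4 rises to a double bond and C4-O3 drops to a single bond. N8 now has two neighbours, C4 and its methyl group.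

The geometries come from B3LYP-D3(BJ)/def2-SVP; the barriers, electronic energies in the gas phase, count from the reactant at its lowest located minimum. Between B3LYP-D3(BJ)/def2-SVP and B3LYP-D3(BJ)/def2-TZVP this step's barrier moves by -0.5 kcal/mol: from 21.4 kcal/mol to 20.9 kcal/mol. Of its class 185 steps are computed alike: for them that move has a median of -0.5 kcal/mol, and eight of ten lie between -0.9 kcal/mol and -0.2 kcal/mol: this step lies inside that span. For a next step computed alike expect the barrier at B3LYP-D3(BJ)/def2-TZVP within 0.4 kcal/mol of its barrier at B3LYP-D3(BJ)/def2-SVP plus the class's median: it held in eight of ten or more of these steps. Taken as it is, this step's barrier at B3LYP-D3(BJ)/def2-SVP misses the one at B3LYP-D3(BJ)/def2-TZVP by 0.5 kcal/mol; once the median is added the distance is 0.0 kcal/mol (the sum: 20.9 kcal/mol): within the allowance. The 185 steps counted include this step.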